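`CC(C)(C)[C@@H:2]1[CH2:8][C:9](=O)[O:5]1`

Notes on this step. A tert-butyl group and one hydrogen sit on C2, which also bears the ring oxygen O5; next door, C8 is a plain methylene linking C2 to the carbonyl carbon C9: `CC(C)(C)[C@@H:2]1[CH2:8][C:9](=O)[O:5]1>>CC(C)(C)[CH:2]=[CH2:8].O=[C:9]=[O:5]`. The step drawn here, read from left to right, is a loss of carbon dioxide from a beta-lactone ([2+2] cycloreversion to an alkene). On the left stands one molecule, `CC(C)(C)[C@@H:2]1[CH2:8][C:9](=O)[O:5]1`, a four-membered ring of C2, C8, C9 and O5, with C2 as its one stereocentre and C9 carrying the exocyclic oxygen as well as O5. On the right stand two molecules: the alkene `[CH2:8]=[CH:2]C(C)(C)C` and carbon dioxide `O=[C:9]=[O:5]`. Gone on the product side are C8-C9 and C2-O5, the two ring bonds that break. C2-C8 rises to a double bond, with C8 now a terminal methylene. O5-C9 rises to a double bond as well, and C9 ends up between two doubly bonded oxygens. C2 is no longer a stereocentre. Both levels are run on one set of geometries, from B3LYP-D3(BJ)/def2-SVP; each reaction energy is taken between the separate, relaxed molecules of the two sides; all energies are electronic energies in the gas phase. At B3LYP/def2-SVP this step's reaction energy is -10.1 kcal/mol; at B3LYP-D3(BJ)/def2-SVP it is -6.1 kcal/mol; the shift is +4.0 kcal/mol. In this class, with 172 steps counted, the shift has its median at +4.2 kcal/mol; +3.4 kcal/mol to +4.8 kcal/mol holds eight of ten; this step is among those counted and lies inside that span. For a further step in this class, its reaction energy at B3LYP/def2-SVP plus 4.2 kcal/mol stands for the one at B3LYP-D3(BJ)/def2-SVP, usually to within 0.8 kcal/mol (how far that span reaches from its median); the margin tells how well the one level can stand in for the other in this class, not how accurate either is. For this step the rule yields -10.1 kcal/mol plus 4.2 kcal/mol, that is -5.9 kcal/mol; at B3LYP-D3(BJ)/def2-SVP the calculation gives -6.1 kcal/mol; the two values lie 0.2 kcal/mol apart, inside the margin; if the 4.2 kcal/mol is left out, the gap comes to 4.0 kcal/mol.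

How often such an estimate holds was counted on some computed cases of the class; for further cases it may hold less often.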